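Nothing is taken on trust here: the drawings come first, and each figure enters where a question calls for it.

`C[C@:9](N)([O:5]N)[CH2:8][CH3:4]>>C[C:9](N)([CH3:4])[CH2:8][O:5]N` is the first reaction, and `Cc1cc[cH:11][nH:1]1>>CC1=CC=[C-:11][NH2+:1]1` is the second reaction.

What goes into the first reaction is `C[C@:9](N)([O:5]N)[CH2:8][CH3:4]`, an open chain of saturated atoms. At its centre stands C9, a carbon with four different groups and a stereo mark in the drawing. These groups are a methyl group, an amino group, an ethyl group and an aminooxy group. The ethyl group is made of the methylene carbon C8, joined to C9, and the methyl carbon C4 at its end. The aminooxy group hangs on C9 through O5, and O5 carries a nitrogen with two hydrogens. Check the bonds to hydrogen one by one: three on each of the two methyl groups, two on C8, two on each nitrogen, twelve altogether.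

Now the changes. C9-O5 breaks and C8-C4 breaks. C9-C4 forms and C8-O5 forms. Two bonds break and two form, and the four atoms involved, C9, O5, C8 and C4, close a ring of four at the transition state. C8 and C9 are joined on both sides of the drawing. The product `C[C:9](N)([CH3:4])[CH2:8][O:5]N` has C9 with two methyl groups, one of them C4, and the stereo mark is gone. C8 is still a methylene carbon, now holding O5 and with it the aminooxy group. Every hydrogen sits on the atom it started on.

All barriers here stand at ωB97M-V/def2-TZVP on geometries from B3LYP-D3(BJ)/def2-SVP in the gas phase; each barrier is counted from the minimum at the reactant end of the path. Temperature 298.15 K; zero-point and thermal terms from a frequency calculation at B3LYP-D3(BJ)/def2-SVP. The barrier of the first reaction, kind by kind, in kcal/mol: 93.0 (electronic energy), 88.9 (with zero-point energy), 89.3 (enthalpy), 88.3 (free energy, harmonic, 1 atm), 88.4 (free energy, low modes after Grimme, 1 M).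

What goes into the second reaction is `Cc1cc[cH:11][nH:1]1`. It is a pyrrole, a ring of five atoms with one nitrogen, and it bears one methyl group on a carbon next to that nitrogen. N1 is the ring nitrogen and holds one hydrogen. C11 is the ring carbon on the other side of N1, and it holds H11. Check the bonds to hydrogen one by one again: three on the methyl group, three on ring carbons and one on N1, seven altogether. One bond breaks and one forms: C11-H11 breaks, N1-H11 forms. H11 moves across to the neighbouring atom, and C11, H11 and N1 make a ring of three at the transition state. The product `CC1=CC=[C-:11][NH2+:1]1` shows what is new: N1 with two hydrogens and a formal positive charge, C11 with none and a formal negative charge, and two double bonds drawn fixed in the ring. The ring of five stays closed and the methyl group is untouched.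

The second reaction's barrier in kcal/mol: electronic energy 89.0; with zero-point energy 85.3; enthalpy 85.3; free energy (harmonic, 1 atm) 85.4; free energy (low modes after Grimme, 1 M) 85.3.

Moving the standard state from 1 atm to 1 M leaves both free-energy barriers as they are: in each reaction one species goes in and one saddle point comes out. The low modes' treatment after Grimme moves the first reaction's barrier by about +0.2 and the second's by about 0.0 kcal/mol in the last step, apart from the standard state.

Now the two side by side, read off the drawings alone. The first reaction works on an open chain of single bonds, the second on a ring with double bonds. One leaves both sides free of formal charge; the other ends with a positive and a negative charge on neighbouring atoms. The first has four atoms in the ring at its transition state, the second three. Four bonds change as drawn in the first, two in the second. A stereo mark is erased in the first; the second has none to erase. The molecules also differ in size, in the count of nitrogens, and in having an oxygen or not.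

Set the two lists of changing bonds next to each other: one or more of the bonds that form or break in the second reaction end at a hydrogen atom, in the first reaction none does; both start from one molecule and end as one. With the four-atom swap on one side and the hydrogen shift on the other, the first reaction's barrier less the second's is +4.0 kcal/mol in electronic energy and +3.1 kcal/mol in free energy (low modes after Grimme, 1 M): the gap moves by no more than 1.0 kcal/mol. In the calculation, adding zero-point energy moves the first reaction's barrier by -4.1 and the second's by -3.7 kcal/mol: about the same step in both. Given C11-H11 among the bonds that break, the first reaction has twelve modes above 2,500 cm-1 in the reactant and twelve at the saddle point; the second has seven and six; in both the first count equals the number of bonds to hydrogen atoms. Dividing each molecule's motions at the mark just named, of the two zero-point steps the modes above 2,500 cm-1 give -0.3 in the first reaction and -4.9 kcal/mol in the second, 4.6 kcal/mol apart, the lower in the second reaction; all other modes together give -3.8 in the first and +1.2 kcal/mol in the second. Held against other pairs in which one member alone moves a hydrogen, this pair's two zero-point steps are about the same; in 79 of 100 pairs of this kind the zero-point step is the lower where a hydrogen is among the atoms whose bonds form or break. For the ring of four atoms C9, O5, C8 and C4, set among its own kin, the first reaction's zero-point step, -4.1 kcal/mol, lies below the first tenth of the 2,894 reactions from one molecule with no hydrogen among the atoms whose bonds form or break, whose changing bonds close a ring of four: median -1.9, first and last tenth -3.3 and -0.8 kcal/mol. Where H11 goes from C11 to N1, -3.7 kcal/mol is the second reaction's zero-point step; the 624 reactions from one molecule, where a hydrogen goes from carbon to nitrogen, have a median of -3.9, with the first tenth at -4.9 and the last at -3.1 kcal/mol: it lies between the two tenths.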